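Student: Which bonds have to be made and broken in `[CH3:4][OH:6].c1ccc(/[CH:9]=[N:3]/c2ncco2)cc1>>[CH2:4]=[O:6].c1ccc([CH2:9][NH:3]c2ncco2)cc1`?

Tutor: Two bonds have to be made, H4-C9 and H6-N3, and two have to be broken, H4-C4 and O6-H6. The step drawn here, read from left to right, is an uncatalysed transfer of two hydrogens from an alcohol to an imine. Let us take the molecules one at a time. All four are drawn neutral. On the left, the alcohol is methanol: C4 carries three hydrogens, H4 among them, and is joined to O6, which carries H6. The imine has a double bond between C9 and N3. C9 carries one hydrogen and a phenyl ring. N3 carries an oxazole ring, joined through the ring carbon that stands between the ring nitrogen and the ring oxygen. That oxazole is a five-membered ring of three carbons, one nitrogen and one oxygen.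

On the right stand formaldehyde and an amine. H4 passes from C4 to C9, and H6 passes from O6 to N3. In formaldehyde, C4 carries two hydrogens, and C4-O6 rises to a double bond. O6 has C4 as its one partner on this side. In the amine, C9-N3 drops to a single bond. C9 now carries two hydrogens, the former H4 one of them, and is joined to the phenyl ring and to N3. N3 now has three partners, each by a single bond: the former H6, C9 and the oxazole ring carbon.

Each reaction energy is taken between the separate, relaxed molecules of the two sides; one set of geometries, optimised at B3LYP-D3(BJ)/def2-SVP, serves both levels; the energies are electronic, in the gas phase. This step's reaction energy reads -0.5 kcal/mol at B3LYP-D3(BJ)/def2-SVP and 1.8 kcal/mol at B3LYP-D3(BJ)/def2-TZVP; the shift is +2.3 kcal/mol; the two levels give the reaction energy opposite signs. Over 168 counted steps of this class, the same change of level shifts the reaction energy by +2.1 kcal/mol in the median, by +1.2 kcal/mol to +3.2 kcal/mol in eight of ten; among those counted, this step lies inside that span. For a further step in this class, the estimate of the reaction energy at B3LYP-D3(BJ)/def2-TZVP is the value at B3LYP-D3(BJ)/def2-SVP plus 2.1 kcal/mol, with a margin of 1.1 kcal/mol, that span's farthest reach from its median; that margin is on the change of level alone. Worked on this step, -0.5 kcal/mol plus 2.1 kcal/mol makes 1.6 kcal/mol, against 1.8 kcal/mol at B3LYP-D3(BJ)/def2-TZVP, 0.2 kcal/mol away, inside the margin.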